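What sits at the reacting atoms? In the bromofuran `Br[c:1]1o[cH:2][cH:3][cH:6]1`, C1 carries the bromine and C2 carries a hydrogen, and these two carbons flank the oxygen of the five-membered ring. In the divinyl ketone `C=CC(=O)[CH:7]=[CH2:8]`, C7 carries the carbonyl group, whose other side bears a second vinyl group, and C8 is a methylene end.

What is drawn on the two sides? Written in full, with labels on the reacting atoms, the step is `Br[c:1]1o[cH:2][cH:3][cH:6]1.C=CC(=O)[CH:7]=[CH2:8]>>C=CC(=O)[C@@H:7]1[C@@H:2]2O[C@@:1](Br)([CH:6]=[CH:3]2)[CH2:8]1`.

As drawn, from left to right, this step is a Diels-Alder reaction.

Which bonds are new on the product side? C1-C8 forms and C2-C7 forms, two carbon-carbon bonds between the two molecules. The carbon that bears bromine joins the methylene end, and the carbon that bears hydrogen joins the carbon next to the carbonyl group.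

Which bonds are gone? No bond breaks. C1-C6, C3-C2 and C8-C7 each drop to a single bond, and C6-C3 rises to a double bond.

What has the single product become? The molecule `C=CC(=O)[C@H:7]1[CH2:8][C@:1]2(Br)[CH:6]=[CH:3][C@H:2]1O2` has a six-membered carbon ring of C1, C8, C7, C2, C3 and C6, and the oxygen of the furan bridges C1 and C2. C1, C2 and C7 are stereocentres in the drawn product, and none of them is one in the reactants.

Each reaction energy is the difference between the separate, relaxed molecules of the two sides: what the product side has, less what the reactant side has; the geometries, the harmonic frequencies and the energies all come from one level, B3LYP-D3(BJ)/def2-SVP in the gas phase; throughout this class two molecules become one; each species counts as an ideal gas at 1 atm, 298.15 K.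

In electronic energy the reaction energy is -13.0 kcal/mol, in free energy 4.1 kcal/mol: this step's correction comes to +17.1 kcal/mol.

+14.5 kcal/mol is the entropy term by itself: two freely moving molecules have become one, which trades translation and rotation for vibration; beside the entropy term stands +2.6 kcal/mol of zero-point energy and thermal enthalpy.

For the 22,021 computed steps of whatever class in which two molecules become one, the largest with 28 non-hydrogen atoms, the median correction is +18.1 kcal/mol, four in five from +16.1 kcal/mol to +19.7 kcal/mol; where no class is known, add 18.1 kcal/mol to the electronic reaction energy and keep a margin of 2.0 kcal/mol. That margin comes from the classes counted, most of them cycloadditions, and does not hold for every class: many steps that join two molecules add only about 15 kcal/mol.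

In this class by itself 4,078 steps are counted: a median correction of +18.9 kcal/mol, with four in five from +17.3 kcal/mol to +19.7 kcal/mol; the step told here stands under that range.

The finer rule puts the reaction energy in free energy of a further step of the class at its electronic reaction energy plus 18.9 kcal/mol, margin 1.6 kcal/mol (how far that range reaches from its median); both margins are on the correction between the two kinds of energy, neither on the level's own error.

Here the rule by the count of molecules yields 5.1 kcal/mol and the calculation 4.1 kcal/mol: a gap of 1.0 kcal/mol, inside that rule's margin of 2.0 kcal/mol.

The class's rule yields -13.0 kcal/mol plus 18.9 kcal/mol, that is 5.9 kcal/mol, and leaves 1.8 kcal/mol to the computed 4.1 kcal/mol: outside the class's margin of 1.6 kcal/mol; here the coarser rule comes nearer.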